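Bonds to make and break in `c1(oc2ccc(-c3c(cc(F)cc3)F)cc2c(n1-c1cc(ccc1)[C:1]#[CH:3])=O)=O.c1c(OC)ccc(c1)[N:2]=[N+:5]=[N-:7]>>n1(c(c2cc(-c3c(F)cc(F)cc3)ccc2oc1=O)=O)-c1cccc(-[c:1]2[cH:3][n:2]([n:5][n:7]2)-c2ccc(cc2)OC)c1`: C3-N2 and C1-N7 form, and no bond is drawn as breaking. C3-C1, N2-N5 and N5-N7 stay bonded in the product. The reaction is a cycloaddition of an azide to a terminal alkyne that gives the 1,4-triazole.

Who sits where, for my own reference. C3 carries only its hydrogen. C1 carries a benzene ring, and meta to the alkyne that ring is joined to the ring nitrogen of a fused bicycle with two carbonyl groups and a difluorophenyl group. On the azide, N2 carries the aryl ring with the methoxy group para to it, N5 is the central nitrogen and N7 the terminal one. The product holds a new five-membered triazole ring, with an aryl group on each side of it. The source of both energies and geometries is OrbMol v2, a neural network potential. The potential aims to copy ωB97M-V with def2-TZVPD. Geometries and energies both carry a correction from a small network taught on like steps at the potential's target DFT level.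

Open question at the transition state: do the carbon-nitrogen pairs stand at one distance, or is one pair closer? C1-N7 at the saddle, 2.19 Å, is longer than C3-N2, 2.11 Å. For scale, the new bonds show C3-N2 of length 1.35 Å at the end of the path and a C1-N7 distance of 1.36 Å at the end of the path.

A convention for the next question: bond orders (Wiberg) and charges come from GFN2-xTB. What bond orders do the new bonds carry at the saddle point, and what about the bonds that stay? The new bonds carry a C3-N2 bond order of 0.25 at the saddle and a C1-N7 bond order of 0.24. The bonds between the old partners' multiply bonded atoms show a C3-C1 bond order of 2.54, an N2-N5 bond order of 1.43 and an N5-N7 bond order of 2.10.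

Now the energies: how high is the saddle point, and where does the step finish? Convention for these: counting starts at the complex of both partners, with gas-phase electronic energy. The computation gives a barrier of 24.6 kcal/mol. For the whole step there is an energy change of -69.0 kcal/mol from start to end of the path. The barrier is counted from one conformer and arrangement of the partners, and a lower one may exist.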